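`O=[C:8]=[CH:2]Cl.FC(F)[CH:3]=[O:1]`

Let us write on the board what has to happen. C2-C3 forms, and C8-O1 forms. C2-C8 drops to a single bond, and C3-O1 drops to a single bond. The two molecules we start from are `O=[C:8]=[CH:2]Cl` and `FC(F)[CH:3]=[O:1]`. The product, `O=C1O[C@H](C(F)F)[C@@H]1Cl`, is a four-membered ring that carries the chlorine and the difluoromethyl group on neighbouring ring carbons.

Between these two ends we draw one saddle point. How high is it? And when one of us says "the barrier", which number is meant: which kind of energy, which level of theory, which medium? We fix a convention before we quote anything. Unless something else is named, an energy here is an electronic energy at ωB97M-V/def2-TZVP on geometries from B3LYP-D3(BJ)/def2-SVP in the gas phase, and a barrier is counted from the separated molecules. Counted that way, the calculation finds a 28.7 kcal/mol barrier in electronic energy above the separated molecules at ωB97M-V/def2-TZVP//B3LYP-D3(BJ)/def2-SVP in the gas phase.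

Now we keep this saddle point and change the kind of energy we read at it, one step at a time. With the zero-point term included, the saddle point stands at a 30.1 kcal/mol barrier in electronic energy with zero-point energy above the separated molecules at ωB97M-V/def2-TZVP//B3LYP-D3(BJ)/def2-SVP in the gas phase. Going from electronic energy to electronic energy with zero-point energy at B3LYP-D3(BJ)/def2-SVP in the gas phase raises the barrier, counted from the separated molecules, by 1.4 kcal/mol.

Next on the board is enthalpy. The enthalpy of activation is the difference in enthalpy between the saddle point and the separated molecules. For our step the calculation has a 29.3 kcal/mol barrier in enthalpy above the separated molecules at ωB97M-V/def2-TZVP//B3LYP-D3(BJ)/def2-SVP in the gas phase. Going from electronic energy to enthalpy at B3LYP-D3(BJ)/def2-SVP in the gas phase moves the barrier, counted from the separated molecules, by 0.6 kcal/mol, which counts as about the same.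

Free energy comes next, and we write down a 42.8 kcal/mol barrier in free energy (harmonic, 1 atm) above the separated molecules at ωB97M-V/def2-TZVP//B3LYP-D3(BJ)/def2-SVP in the gas phase. Going from electronic energy to free energy (harmonic, 1 atm) at B3LYP-D3(BJ)/def2-SVP in the gas phase raises the barrier, counted from the separated molecules, by 14.1 kcal/mol. Now we turn to the treatment of the low modes, which gives a 43.2 kcal/mol barrier in free energy (low modes after Grimme, 1 atm) above the separated molecules at ωB97M-V/def2-TZVP//B3LYP-D3(BJ)/def2-SVP in the gas phase. Then we move the standard state. Our board now holds a 40.9 kcal/mol barrier in free energy (harmonic, 1 M) above the separated molecules at ωB97M-V/def2-TZVP//B3LYP-D3(BJ)/def2-SVP in the gas phase and a 41.3 kcal/mol barrier in free energy (low modes after Grimme, 1 M) above the separated molecules at ωB97M-V/def2-TZVP//B3LYP-D3(BJ)/def2-SVP in the gas phase.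

Let us go back to bare electronic energy. We keep the geometries as they are and change the method behind the energy. The barrier in electronic energy above the separated molecules in the gas phase, always with the saddle point and the minima on both sides as optimised at B3LYP-D3(BJ)/def2-SVP, comes to 21.8 kcal/mol at B3LYP-D3(BJ)/def2-SVP, 25.9 kcal/mol at M06-2X/6-31G(d), 22.7 kcal/mol at PBE0-D3(BJ)/def2-TZVP and 28.7 kcal/mol at ωB97M-V/def2-TZVP. Each of these can be set against the level that produced the geometries. In electronic energy in the gas phase, the change from B3LYP-D3(BJ)/def2-SVP to M06-2X/6-31G(d)//B3LYP-D3(BJ)/def2-SVP raises the barrier, counted from the separated molecules, by 4.1 kcal/mol. Likewise, in electronic energy in the gas phase, the change from B3LYP-D3(BJ)/def2-SVP to PBE0-D3(BJ)/def2-TZVP//B3LYP-D3(BJ)/def2-SVP moves the barrier, counted from the separated molecules, by 1.0 kcal/mol, which counts as about the same.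

Last comes the medium, with two solvents and two continuum models for each. Going from the gas phase to a conductor-like polarizable continuum model of acetonitrile at B3LYP-D3(BJ)/def2-SVP, in electronic energy, moves the barrier, counted from the separated molecules, by 0.2 kcal/mol, which counts as about the same, and going from the gas phase to the SMD (solvation model based on density) continuum model of acetonitrile at B3LYP-D3(BJ)/def2-SVP, in electronic energy, moves the barrier, counted from the separated molecules, by 0.3 kcal/mol, which counts as about the same. Going from the gas phase to a conductor-like polarizable continuum model of toluene at B3LYP-D3(BJ)/def2-SVP, in electronic energy, moves the barrier, counted from the separated molecules, by 0.2 kcal/mol, which counts as about the same, and going from the gas phase to the SMD (solvation model based on density) continuum model of toluene at B3LYP-D3(BJ)/def2-SVP, in electronic energy, moves the barrier, counted from the separated molecules, by 0.2 kcal/mol, which counts as about the same.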